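Question: for the fragmentation `[H]/N=[C:9](/C)[CH2:5][CH:4](O)[NH2:7]>>O[CH:4]=[CH2:5].[H]/N=[C:9](/C)[NH2:7]`, how high is the barrier, and what does each level of theory applied to it give for that barrier and for the reaction energy?

Answer. At the saddle point the reacting atoms C9, C5, C4 and N7 form a ring of four atoms, and every bond that changes lies in that ring. The reactant `[H]/N=[C:9](/C)[CH2:5][CH:4](O)[NH2:7]` has the imine carbon C9 joined to the methylene carbon C5. C5 is joined to C4, and C4 carries both a hydroxyl group and the amino nitrogen N7. One bond, C9-N7, forms. Two bonds break, C5-C9 and C4-N7. C4-C5 rises to a double bond. The amino group thus passes from C4 to C9, and the molecule falls into two pieces: `O[CH:4]=[CH2:5]`, which keeps the hydroxyl group on C4, and `[H]/N=[C:9](/C)[NH2:7]`, in which C9 holds the methyl group, the imine nitrogen and N7.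

How high does the saddle point lie above the reactant, and where do the products lie? To fix the convention, the level is B3LYP-D3(BJ)/def2-SVP in the gas phase and the energies are given in electronic energy, unless something else is named; a barrier is counted from the minimum at the reactant end of the path. The saddle point and the minima on both sides of it were optimised at this level, and every other level is a single point on those geometries. The climb to the four-membered ring comes out as a barrier of 74.2 kcal/mol in electronic energy above the minimum at the reactant end of the path at B3LYP-D3(BJ)/def2-SVP in the gas phase. Across the whole step the calculation finds a reaction energy in electronic energy between the minima at the two ends of the path at B3LYP-D3(BJ)/def2-SVP in the gas phase that comes to 9.6 kcal/mol.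

What is left when the dispersion term is taken out? The computed result is then a barrier of 74.9 kcal/mol in electronic energy above the minimum at the reactant end of the path at B3LYP/def2-SVP//B3LYP-D3(BJ)/def2-SVP in the gas phase. As for the size of that term, at B3LYP-D3(BJ)/def2-SVP, in electronic energy, the D3(BJ) dispersion term moves the barrier, counted from the minimum at the reactant end of the path, by 0.7 kcal/mol, which counts as about the same. For the two ends of the path one obtains a reaction energy in electronic energy between the minima at the two ends of the path at B3LYP/def2-SVP//B3LYP-D3(BJ)/def2-SVP in the gas phase that comes to 8.0 kcal/mol.

What does the remaining level give? Here the answer is a barrier of 78.2 kcal/mol in electronic energy above the minimum at the reactant end of the path at ωB97M-V/def2-TZVP//B3LYP-D3(BJ)/def2-SVP in the gas phase. The step as a whole has a reaction energy in electronic energy between the minima at the two ends of the path at ωB97M-V/def2-TZVP//B3LYP-D3(BJ)/def2-SVP in the gas phase that comes to 12.7 kcal/mol. For the shift in the barrier, set against B3LYP-D3(BJ)/def2-SVP, ωB97M-V/def2-TZVP//B3LYP-D3(BJ)/def2-SVP raises the barrier, counted from the minimum at the reactant end of the path, by 4.0 kcal/mol, both in electronic energy in the gas phase.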